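Begin at the reactant end of the path, with the two molecules as drawn and every bond where the drawing puts it. As a synthetic chemist, I want the whole reaction on the page, labels and all: `C1CC1[N+:5](=[CH2:2])[O-:9].C1C[CH:8]=[CH:3]1>>C1CC1[N:5]1[CH2:2][C@@H:3]2CC[C@@H:8]2[O:9]1`.

The step drawn here, read from left to right, is a 1,3-dipolar cycloaddition of a nitrone to an alkene.

The nitrone is `C1CC1[N+:5](=[CH2:2])[O-:9]`. Its nitrogen, N5, carries a three-membered carbon ring, a double bond to the methylene carbon C2 and a single bond to O9. N5 has the formal plus charge and O9 has the formal minus charge. The alkene is `C1C[CH:8]=[CH:3]1`, a four-membered carbon ring with its double bond between C3 and C8.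

Now read across the arrow to the product, `C1CC1[N:5]1[CH2:2][C@@H:3]2CC[C@@H:8]2[O:9]1`. Two new bonds have to form: C2-C3 and O9-C8. The methylene carbon ends up on C3, and the oxygen ends up on C8. C2-N5 drops to a single bond, and C3-C8 drops to a single bond. N5 and O9 are bonded on both sides of the arrow, and the drawing of the product carries no formal charges. The new ring has five atoms, N5, C2, C3, C8 and O9, and it shares the edge C3-C8 with the old four-membered ring, so the product is two fused rings. The three-membered ring stays on N5 throughout the drawing.

The calculation follows the exo transition state, in which the five reacting atoms form a ring and the rest of the alkene's ring, the ring that holds C3 and C8, points away from N5, the middle atom of the dipole.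

Now for the numbers along that path. For everything that comes next, the level is B3LYP-D3(BJ)/def2-SVP in the gas phase, the energies are given in electronic energy and a barrier is counted from the complex of the two partners, unless something else is named. Bond orders are Wiberg bond orders in the IAO basis and charges are IAO charges.

Keep your eye on the atom pairs that must join, C2 with C3 and O9 with C8. Once 26% of the stretch of the path in which the bonds change lies behind, the electronic energy at B3LYP-D3(BJ)/def2-SVP in the gas phase has come to 8.8 kcal/mol above the complex of the two partners; C2-C3 measures 2.39 Å (bond order 0.18), O9-C8 measures 2.34 Å (0.16).

Where does the transition state lie? The transition state is reached at 44% of the stretch of the path in which the bonds change.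

How high is the top of the climb? The calculation gives a barrier that comes to 11.5 kcal/mol above the complex of the two partners, in electronic energy at B3LYP-D3(BJ)/def2-SVP in the gas phase. Beside it stands a barrier that comes to 14.9 kcal/mol above the complex of the two partners, in electronic energy at ωB97M-V/def2-TZVP//B3LYP-D3(BJ)/def2-SVP in the gas phase.

How far have the two forming bonds got at the transition state? The two forming bonds have made 36% of their change in bond order at the transition state, on average: by that measure (under 40% early, over 60% late) it is early; where it lies on the way, in per cent of the stretch, is another measure. The path runs in one stage.

Look again at C2-C3 and O9-C8, the two bonds the product needs. Once 73% of the stretch of the path in which the bonds change lies behind, the electronic energy at B3LYP-D3(BJ)/def2-SVP in the gas phase has come to 1.8 kcal/mol below the complex of the two partners; C2-C3 measures 1.75 Å (bond order 0.82), O9-C8 measures 1.93 Å (0.63).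

From the point at 73% of that stretch the energy has 27.9 kcal/mol yet to fall to the minimum at the product end of the path. The step as a whole comes out with a reaction energy of -29.7 kcal/mol between the minima at the two ends of the path, in electronic energy at B3LYP-D3(BJ)/def2-SVP in the gas phase.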